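A forecaster working blind could see the structures, the bonds that change, the level and the medium; it could see no number of the calculation. The reaction as drawn is `CCC/[C:5](C)=[S+:3]/[O-:4].C[C:9]#[C:8]C=O>>CCC[C@@:5]1(C)[S:3][O:4][C:8](C=O)=[C:9]1C`. The step drawn here, read from left to right, is a 1,3-dipolar cycloaddition of a sulfine (a thiocarbonyl oxide) to an alkyne. Partner A is `CCC/[C:5](C)=[S+:3]/[O-:4]`, which bears S3, O4 and C5, and partner B is `C[C:9]#[C:8]C=O`, which bears C8 and C9.

In partner A, C5 carries a propyl and a methyl group and is doubly bonded to S3, which bears a formal positive charge, and S3 is singly bonded to O4, which bears a formal negative charge. In partner B, C9 carries a methyl group and is triply bonded to C8, which carries the aldehyde group. C5-C9 and O4-C8 form, and C5-S3 drops to a single bond. The product is a five-membered ring holding C5, S3, O4, C8 and C9, with C9-C8 drawn as a double bond.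

The forecaster reasoned that the aldehyde on C8 would make the alkyne electron poor. It reasoned that the lowest empty orbital of the alkyne would be polarised toward C9. The forecaster expected the carbon end C5 to carry the larger share of the filled frontier orbital, and it concluded that C5 with C9 would be the dominant interaction. The forecaster thought that the oxygen end would close onto C8 somewhat behind. The propyl and methyl groups on C5 should resist the approach of the alkyne, and the forecaster inferred that the carbon-carbon separation would stay not very short. The forecaster concluded that the geometry should be modestly asynchronous, with O4-C8 somewhat longer than C5-C9. The forecaster pictured lengths neither very long nor close to their final values, and it concluded that the transition state would be central.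

For the barrier, the forecaster judged sulfines to be only moderate dipoles and the alkyne to be a linear partner gaining little from early bonding. The forecaster thought that uniting two partners into one ring would add to the free-energy barrier, with part of that cost prepaid by counting from the complex. The forecaster assumed that aldehyde activation would enter alongside these terms, and it inferred a single estimate for the barrier.

The path has a single stage. The optimised transition state has a C5-C9 distance of 2.19 Å at the transition state. The forecast of 2.20 Å for C5-C9 is 0.01 Å longer than the calculated value and counts as a hit. The other forming bond shows an O4-C8 distance of 2.17 Å. The forecast of 2.30 Å for O4-C8 is 0.13 Å longer than the calculated value and counts as a hit. At the close of the path the ring has a C5-C9 distance of 1.53 Å at the product end of the path and an O4-C8 distance of 1.37 Å.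

How far have the bonds come at the saddle point? By bond order is meant the Wiberg bond order in the IAO basis, by charge the IAO charge, at B3LYP-D3(BJ)/def2-SVP. The forming bonds register C5-C9 with a bond order of 0.37 at the transition state and O4-C8 with a bond order of 0.27. The other three reacting bonds show C5-S3 with a bond order of 1.26, C9-C8 with a bond order of 2.33 and S3-O4 with a bond order of 1.15. C5-C9 has covered 38% of the way to its product bond order, and O4-C8 has covered 26% of the way to its product bond order. The two forming bonds have made 32% of their change in bond order on average, and the calculation assigns a synchronicity of 0.82 at the transition state. The blind forecast that the transition state would be central does not hold: this is an early transition state.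

At the carbon end of partner A the charges are -0.19 e on C5 at the reactant end of the path and -0.09 e on C5 at the transition state. At the oxygen end they are -0.80 e on O4 at the reactant end of the path and -0.70 e on O4 at the transition state. Between the partners the split is a net charge of 0.02 e on partner A at the transition state and a net charge of -0.02 e on partner B at the transition state.

The energies remain. What follows is free energy (harmonic, 1 atm) at ωB97M-V/def2-TZVP on geometries from B3LYP-D3(BJ)/def2-SVP in the gas phase wherever nothing else is named, with each barrier counted from the complex of the two partners. Among the orbitals, the calculation places the HOMO of partner A at -6.4 eV at B3LYP-D3(BJ)/def2-SVP and the LUMO of partner B at -1.8 eV at B3LYP-D3(BJ)/def2-SVP. The gap from the HOMO of partner B to the LUMO of partner A at B3LYP-D3(BJ)/def2-SVP, 5.6 eV, is larger than the gap from the HOMO of partner A to the LUMO of partner B at B3LYP-D3(BJ)/def2-SVP, 4.5 eV. Bringing the partners into shape has its price: the electronic distortion energy of partner A at B3LYP-D3(BJ)/def2-SVP in the gas phase, 16.4 kcal/mol, is larger than that of partner B, 13.2 kcal/mol. Against that price stands an electronic interaction energy of -15.8 kcal/mol between the two distorted partners at the transition state at B3LYP-D3(BJ)/def2-SVP in the gas phase. The whole step comes with a reaction energy in free energy (harmonic, 1 atm) between the minima at the two ends of the path at ωB97M-V/def2-TZVP//B3LYP-D3(BJ)/def2-SVP in the gas phase that comes to -33.5 kcal/mol. For the climb, the calculation arrives at a barrier in electronic energy above the separated molecules at B3LYP-D3(BJ)/def2-SVP in the gas phase that comes to 13.7 kcal/mol. Next comes a barrier in free energy (harmonic, 1 atm) above the complex of the two partners at ωB97M-V/def2-TZVP//B3LYP-D3(BJ)/def2-SVP in the gas phase that comes to 33.2 kcal/mol. The blind forecast of 24.0 kcal/mol for the barrier in free energy (harmonic, 1 atm) above the complex of the two partners at ωB97M-V/def2-TZVP//B3LYP-D3(BJ)/def2-SVP in the gas phase lies 9.2 kcal/mol under the calculated value.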